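`C[N-:9][N+:4]#[C:6]C(F)(F)F.COB(OC)[CH:2]=[CH2:5]`

One side of the drawing holds a chain of three reacting atoms, C6, N4 and N9. C6 carries the trifluoromethyl group, N9 carries a methyl group and a formal negative charge, and N4, between them, carries a formal positive charge. The other side holds the double bond C2-C5: C2 carries a boron atom with two methoxy groups, and C5 is a methylene end. The step as drawn is `C[N-:9][N+:4]#[C:6]C(F)(F)F.COB(OC)[CH:2]=[CH2:5]>>COB(OC)[C@H:2]1[C:6](C(F)(F)F)=[N:4][N:9](C)[CH2:5]1`. Partner A is `C[N-:9][N+:4]#[C:6]C(F)(F)F`, which bears N4, C6 and N9, and partner B is `[CH2:5]=[CH:2]B(OC)OC`, which bears C2 and C5. The step drawn here, read from left to right, is a 1,3-dipolar cycloaddition of a nitrile imine to an alkene.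

Which bonds have to change? C2 meets C6, and C5 meets N9: C6-C2 and N9-C5 form, and a five-membered ring closes. C2-C5 drops to a single bond. C6-N4, a triple bond as drawn on the left, is a double bond on the right.

Do the two new bonds arise over one saddle point, or does the path pause on the way? The path has a single stage, and its saddle point has a single imaginary frequency of 268i cm-1.

How long are the new bonds at that point? The saddle point shows 2.43 Å for C6-C2 and 2.34 Å for N9-C5 at the transition state. The product end of the path has C6-C2 measuring 1.52 Å at the product end of the path and N9-C5 measuring 1.47 Å.

How far has each bond come in electronic terms? Here by bond order is meant the Wiberg bond order in the IAO basis, by charge the IAO charge, at B3LYP-D3(BJ)/def2-SVP. C6-C2 stands at 20% of its change in bond order at the transition state, and N9-C5 stands at 24% of its change in bond order. Of the bonds already drawn, the optimised structure has a bond order of 1.67 for C2-C5 and a bond order of 2.02 for C6-N4.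

Is either new bond ahead of the other? N9-C5 and C6-C2 are about equally far along at the transition state, with a synchronicity of 0.89 at the transition state.

Where between the two ends does this structure lie? The transition state is early, and on average the two forming bonds stand at 22% of their change in bond order at the transition state.

Which partner gives electrons on the way there? Partner A has given up 0.06 e of charge at the transition state, and partner B has taken up 0.06 e of charge at the transition state. On the side of the frontier orbitals, the gap from the HOMO of partner A to the LUMO of partner B at B3LYP-D3(BJ)/def2-SVP, 6.3 eV, is larger than the gap from the HOMO of partner B to the LUMO of partner A at B3LYP-D3(BJ)/def2-SVP, 5.8 eV.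

How high is the climb, and where does the step end? For the energies, unless something else is named, an energy here is a free energy (harmonic, 1 atm) at ωB97M-V/def2-TZVP on geometries from B3LYP-D3(BJ)/def2-SVP in the gas phase and a barrier is counted from the complex of the two partners. The calculation gives a 10.3 kcal/mol barrier in free energy (harmonic, 1 atm) above the complex of the two partners at ωB97M-V/def2-TZVP//B3LYP-D3(BJ)/def2-SVP in the gas phase. For the whole step it has a reaction energy that comes to -60.9 kcal/mol in free energy (harmonic, 1 atm) between the minima at the two ends of the path at ωB97M-V/def2-TZVP//B3LYP-D3(BJ)/def2-SVP in the gas phase.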